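In `C[C:6](C)=[N+:5]=[N-:3].CC(C)OC[C:2]#[CH:7]>>CC(C)OC[C:2]1=[CH:7][C:6](C)(C)[N:5]=[N:3]1`, C6 bears two methyl groups, N3 bears no group at all, C7 bears one hydrogen and C2 bears the side chain. The partner `C[C:6](C)=[N+:5]=[N-:3]` is common to all five members, and each alkyne has a terminal triple bond between C2 and C7. Two bonds form, C6-C7 and N3-C2, and C6-N5 drops to a single bond. At the transition state the reacting atoms form a ring of five atoms. The ring of the product `CC(C)OC[C:2]1=[CH:7][C:6](C)(C)[N:5]=[N:3]1` contains C2, C7, C6, N5 and N3, with one double bond between C2 and C7 and another between N5 and N3, and the two methyl groups stay on C6.

The members differ in the side chain on C2. In every member the atom next to C2 is a methylene carbon, and the varied group stands on that carbon. Two members put a heteroatom directly on the methylene: the oxygen of the isopropoxy member, `[CH:7]#[C:2]COC(C)C`, and the amide nitrogen of the acetyl(methyl)amino member, `[CH:7]#[C:2]CN(C)C(C)=O`. In the acetoxymethyl member, `[CH:7]#[C:2]CCOC(C)=O`, two carbons separate the ester oxygen from C2. In the (methoxycarbonyl)methyl member, `[CH:7]#[C:2]CCC(=O)OC`, two carbons separate the carbonyl carbon from C2, and the ester oxygens stand one bond beyond it. The tert-butyl member, `C#CCC(C)(C)C`, has carbon and hydrogen alone in its side chain.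

From these structures one would expect the alkyne's ability to accept electron density to govern the barrier. The forecaster reasoned that the diazo partner would act as an electron-rich component. It reasoned that groups pulling electron density out of the triple bond would lower the barrier and that donating alkyl groups would raise it. The forecaster assumed that the side chain would lie on the side of the slender terminal nitrogen, so that electronic pull through the saturated chain would decide the order. The forecaster expected that the oxygen on the methylene of the isopropoxy member would pull hardest and give the lowest barrier. The forecaster reasoned that nitrogen would withdraw less than oxygen, even with its acyl group, and that the acetyl(methyl)amino member would stand just above. The acetoxymethyl member should come next, with its oxygen one carbon further out. The (methoxycarbonyl)methyl member should follow, with its oxygens yet another bond away. The forecaster judged the tert-butyl chain to be purely donating and expected the highest barrier there.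

What follows is electronic energy at ωB97M-V/def2-TZVP on geometries from B3LYP-D3(BJ)/def2-SVP in the gas phase, with each barrier counted from the separated molecules, wherever nothing else is named. Now the barriers. The blind forecast that the barriers would rise in the order the isopropoxy member, the acetyl(methyl)amino member, the acetoxymethyl member, the (methoxycarbonyl)methyl member and the tert-butyl member holds as far as the calculation tells them apart: in rising order of the barrier in electronic energy above the separated molecules at ωB97M-V/def2-TZVP//B3LYP-D3(BJ)/def2-SVP in the gas phase: the acetyl(methyl)amino member, 9.7 kcal/mol, and the isopropoxy member, 10.2 kcal/mol, and the acetoxymethyl member, 10.5 kcal/mol, about the same; the (methoxycarbonyl)methyl member, 11.9 kcal/mol, and the tert-butyl member, 12.6 kcal/mol, about the same. The computed spread is a range of 2.9 kcal/mol between the lowest and the highest value of the barrier in electronic energy above the separated molecules at ωB97M-V/def2-TZVP//B3LYP-D3(BJ)/def2-SVP in the gas phase in the series.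

Now the reaction energies. In rising order of the reaction energy in electronic energy between the separate, relaxed molecules of the two sides at ωB97M-V/def2-TZVP//B3LYP-D3(BJ)/def2-SVP in the gas phase: the acetyl(methyl)amino member, -62.8 kcal/mol; the isopropoxy member, -61.5 kcal/mol, and the (methoxycarbonyl)methyl member, -61.4 kcal/mol, and the acetoxymethyl member, -61.3 kcal/mol, about the same; the tert-butyl member, -59.6 kcal/mol. Does the reaction energy go along with the barrier here? Among the five members, in every pair that differs in both, the lower barrier in electronic energy above the separated molecules at ωB97M-V/def2-TZVP//B3LYP-D3(BJ)/def2-SVP in the gas phase goes with the lower reaction energy between the separate, relaxed molecules of the two sides; in two further pairs the barrier differs though the reaction energy does not.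

By bond order is meant the Wiberg bond order in the IAO basis, at B3LYP-D3(BJ)/def2-SVP. What do the transition states look like? The transition state is early in all five members. For the two forming bonds, the two forming bonds have made 24% of their change in bond order on average at the transition state of the acetyl(methyl)amino member, and the two forming bonds have made 24% of their change in bond order on average at the transition state of the isopropoxy member. The remaining members give this picture: the two forming bonds have made 25% of their change in bond order on average at the transition state of the acetoxymethyl member, the two forming bonds have made 25% of their change in bond order on average at the transition state of the (methoxycarbonyl)methyl member, and the two forming bonds have made 25% of their change in bond order on average at the transition state of the tert-butyl member. Bond by bond, C6-C7 stands at 28% of its change in bond order at the transition state of the isopropoxy member, and N3-C2 stands at 19% of its change in bond order. The tert-butyl side chain gives the corresponding pair: C6-C7 stands at 29% of its change in bond order at the transition state of the tert-butyl member, and N3-C2 stands at 21% of its change in bond order. How evenly do the two bonds change? The calculation assigns a synchronicity of 0.81 at the transition state of the isopropoxy member, a synchronicity of 0.83 at the transition state of the acetyl(methyl)amino member and a synchronicity of 0.84 at the transition state of the acetoxymethyl member. The two remaining members have a synchronicity of 0.83 at the transition state of the (methoxycarbonyl)methyl member and a synchronicity of 0.83 at the transition state of the tert-butyl member.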